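Right, eyes on the drawing, and start with what sits on each reacting atom. On the left you have `[CH:1]#[N+:8][NH-:5]`. C1 carries a single hydrogen and no other group, N8 stands in the middle with the formal plus charge and carries no hydrogen, and N5 at the other end carries one hydrogen and the formal minus charge. The second partner is `CC(C)(C)[CH:2]=[C:9](C)C`. Its double bond joins C2 to C9. C2 bears a hydrogen and a tert-butyl group, and C9 bears two methyl groups. So one alkene carbon has a quaternary carbon right next to it, and the other carries no hydrogen at all.

On the right stands `CC(C)(C)[C@H:2]1[NH:5][N:8]=[CH:1][C:9]1(C)C`. Follow the ring round and you meet C2, N5, N8, C1 and C9, five atoms in all. Read the labels and you see the pairing: C1 is now joined to C9, and N5 is now joined to C2. The tert-butyl group stays on C2, now next to N5, and the two methyl groups stay on C9, now next to C1. C2 is drawn as a stereocentre in the ring.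

As drawn, from left to right, this step is a 1,3-dipolar cycloaddition of a nitrile imine to an alkene.

Now you can list the changes. Two bonds have to form, C1-C9 and N5-C2. C9-C2 drops to a single bond. C1-N8 is drawn triple on the left and double on the right.

We need two conventions for the path. Here the level is B3LYP-D3(BJ)/def2-SVP in the gas phase, energies are told in electronic energy and a barrier is measured from the complex of the two partners, save where something else is named. Bond orders are Wiberg bond orders in the IAO basis and charges are IAO charges.

Keep your eye on the pairs C1 and C9, N5 and C2. Once 24% of the stretch of the path in which the bonds change lies behind, the electronic energy at B3LYP-D3(BJ)/def2-SVP in the gas phase has come to 12.1 kcal/mol above the complex of the two partners; C1-C9 measures 2.27 Å (bond order 0.24), N5-C2 measures 2.57 Å (0.17).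

Where does the transition state lie? The transition state is reached at 28% of the stretch of the path in which the bonds change.

And how high does it stand? The calculation gives a 12.4 kcal/mol barrier at B3LYP-D3(BJ)/def2-SVP in the gas phase, in electronic energy, above the complex of the two partners. Beside it stands a 14.6 kcal/mol barrier at ωB97M-V/def2-TZVP//B3LYP-D3(BJ)/def2-SVP in the gas phase, in electronic energy, above the complex of the two partners.

How far have the forming bonds come at the transition state? At the transition state the two forming bonds stand, on average, at 25% of their change in bond order; under 40% counts as early and over 60% as late, so it is early; the per cent of the stretch measures something else, the place on the way. Along the path the bonds change in one stage.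

Now go on beyond the transition state and return to C1 and C9, N5 and C2. Once 98% of the stretch of the path in which the bonds change lies behind, the electronic energy at B3LYP-D3(BJ)/def2-SVP in the gas phase has come to 39.5 kcal/mol below the complex of the two partners; C1-C9 measures 1.54 Å (bond order 0.96), N5-C2 measures 1.74 Å (0.88). From the point at 98% of that stretch the energy has 16.6 kcal/mol yet to fall to the minimum at the product end of the path. For the whole step the calculation finds a reaction energy of -56.1 kcal/mol at B3LYP-D3(BJ)/def2-SVP in the gas phase, in electronic energy, between the minima at the two ends of the path.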